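The question is how the chair and boat paths of this rearrangement compare in barrier, and what sets their transition states apart.

The starting structure is `O=[N+]([O-])c1cccc(/[CH:1]=[CH:8]/[O:9][CH2:6][CH:2]=[CH2:3])c1`. C1 carries the meta-nitrophenyl group and is double-bonded to C8. C8 carries the ether oxygen O9, and O9 also carries the allyl group. In that group, C6 is a methylene joined to C2, and C2 is double-bonded to the methylene end C3, which bears no substituent.

The change as drawn is `O=[N+]([O-])c1cccc(/[CH:1]=[CH:8]/[O:9][CH2:6][CH:2]=[CH2:3])c1>>O=[N+]([O-])c1cccc([C@H:1]([CH2:3][CH:2]=[CH2:6])[CH:8]=[O:9])c1`. C1-C3 forms and O9-C6 breaks. C8-O9 rises to a double bond and C6-C2 rises to a double bond, while C1-C8 drops to a single bond and C2-C3 drops to a single bond. The product is the aldehyde `[CH2:6]=[CH:2][CH2:3][C@H:1]([CH:8]=[O:9])c1cccc([N+](=O)[O-])c1`, with a new stereocentre at C1.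

Both paths make and break these same bonds and reach this same product. At each transition state, the reacting atoms C1, C8, O9, C6, C2 and C3 form a ring of six atoms. The paths go by the shape of that ring: in the chair path the six atoms lie roughly as in the chair form of cyclohexane, and in the boat path roughly as in its boat form.

The forecaster reasoned that the two partial pi systems would lie staggered across the forming ring in the chair. In the boat they should lie eclipsed at some torsional cost. The forecaster thought that the meta-nitrophenyl group could take a pseudo-equatorial position in the chair, and that it would come close to the oxygen end in the boat. The remote nitro group should not discriminate strongly between the two paths. The forecaster judged that the chair transition state would lie clearly below the boat, and it reasoned that the aryl group would moderate the gap somewhat.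

The level is ωB97M-V/def2-TZVP//B3LYP-D3(BJ)/def2-SVP in the gas phase, the energies are given in electronic energy and a barrier is counted from the reactant at its lowest located minimum, unless something else is named. On the two barriers, the blind forecast that the chair path would have the lower barrier holds: the barrier in electronic energy above the reactant at its lowest located minimum at ωB97M-V/def2-TZVP//B3LYP-D3(BJ)/def2-SVP in the gas phase on the chair path, 31.7 kcal/mol, is lower than that on the boat path, 36.0 kcal/mol. The blind forecast of 5.5 kcal/mol for the gap by which the chair path would lie below the other, both barriers taken in electronic energy above the reactant at its lowest located minimum at ωB97M-V/def2-TZVP//B3LYP-D3(BJ)/def2-SVP in the gas phase, came out 1.2 kcal/mol too large, which counts as a hit.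

Set side by side, the barrier in electronic energy above the reactant at its lowest located minimum at ωB97M-V/def2-TZVP//B3LYP-D3(BJ)/def2-SVP in the gas phase of the boat path lies 4.3 kcal/mol above that of the chair path, and the chair path is favoured over the boat path, of the paths computed. At the product end of the two paths, the reaction energy in electronic energy between the reactant and the product, each at its lowest located minimum at ωB97M-V/def2-TZVP//B3LYP-D3(BJ)/def2-SVP in the gas phase on the chair path, -15.5 kcal/mol, and that on the boat path, -15.7 kcal/mol, are about the same.

The transition states come next. By bond order is meant the Wiberg bond order in the IAO basis, by charge the IAO charge, at B3LYP-D3(BJ)/def2-SVP. Turning to their place on the way from reactant to product, the transition state is central in both paths. The two bonds to compare within the ring are C1-C3 and O9-C6. O9-C6 is further along than C1-C3 at the chair transition state, and at the boat transition state, C1-C3 is less advanced than O9-C6. As for synchronicity, the synchronicity at the chair transition state, 0.66, is larger than that at the boat transition state, 0.58. The two paths are about the same in the mean share of their change in bond order that the two forming and breaking bonds have made, the charge on C1, the charge on O9, the charge on C6 and the charge on C3, all at the transition state.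

Last comes the level of the geometries, where the barrier in electronic energy above the reactant at its lowest located minimum at B3LYP-D3(BJ)/def2-SVP in the gas phase on the chair path, 26.5 kcal/mol, is lower than that on the boat path, 29.9 kcal/mol.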